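In `C=CC[N+:6](=[CH2:2])[O-:7].CO/[CH:4]=[CH:8]/C>>C=CC[N:6]1[CH2:2][C@H:4](OC)[C@@H:8](C)[O:7]1`, two bonds have to be made, C2-C4 and O7-C8, and no bond has to be broken outright. As drawn, from left to right, this step is a 1,3-dipolar cycloaddition of a nitrone to an alkene. On the left stands the nitrone `C=CC[N+:6](=[CH2:2])[O-:7]`. Its C2-N6 double bond ends in a methylene carbon, C2, with two hydrogens. N6 carries a formal positive charge and an allyl group, and O7 is singly bonded to N6 and carries a formal negative charge. Beside it stands the alkene `C/[CH:8]=[CH:4]/OC`, an enol ether. C4 holds a methoxy group and one hydrogen, C8 holds a methyl group and one hydrogen, and these two groups are drawn on opposite sides of the C4-C8 double bond. On the right stands one molecule, `C=CC[N:6]1[CH2:2][C@H:4](OC)[C@@H:8](C)[O:7]1`, with a five-membered ring made of N6, C2, C4, C8 and O7. In that ring, C2-N6 drops to a single bond. C4-C8 drops to a single bond as well. The new C2-C4 bond joins the methylene end to the carbon with the methoxy group, and the new O7-C8 bond joins the oxygen to the carbon with the methyl group. Neither N6 nor O7 carries a formal charge in the product. C4 and C8 are stereocentres, each drawn with a defined configuration. All energies are electronic energies in the gas phase; by reaction energy is meant the difference between the separate, relaxed molecules of the two sides; both levels are run on one set of geometries, from B3LYP-D3(BJ)/def2-SVP. This step's reaction energy reads -32.8 kcal/mol at M06-2X/def2-TZVP and -34.7 kcal/mol at ωB97M-V/def2-TZVP: a shift of -1.9 kcal/mol. Among the 482 steps counted for this class, the shift has a median of -1.6 kcal/mol, eight of ten from -2.5 kcal/mol to -0.8 kcal/mol; among those counted, this step lies inside that span. With a further step of this class in hand, take 1.6 kcal/mol off the value at M06-2X/def2-TZVP, and the result estimates that step's reaction energy at ωB97M-V/def2-TZVP, with a margin of 0.9 kcal/mol, that span's farthest reach from its median; that margin is on the change of level alone. Worked on this step, -32.8 kcal/mol less 1.6 kcal/mol makes -34.4 kcal/mol, where ωB97M-V/def2-TZVP gives -34.7 kcal/mol; the difference, 0.3 kcal/mol, is inside the margin.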